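Looking at `c1coc(-c2c[c:11]([O:8][CH2:1][CH:6]=[CH2:3])[cH:2][cH:7][cH:10]2)n1>>C1=C(c2ncco2)[CH:10]=[CH:7][C@H:2]([CH2:3][CH:6]=[CH2:1])[C:11]1=[O:8]`, the forecaster reasoned that the cost of dearomatisation would shape the barrier. As drawn, from left to right, this step is a Claisen-type [3,3]-sigmatropic rearrangement of an allyl vinyl or allyl aryl ether, sulfide or amine.

Reading the drawing for my own use: O8 sits on ring carbon C11, and C1 starts the allyl chain, which runs through C6 to the terminal carbon C3. C2 is the ring neighbour of C11, and C7 and C10 carry on around the ring from C2. O8-C1 breaks and C2-C3 forms. C11-O8 rises to a double bond, so the ring becomes a cyclohexadienone. In the chain, C1-C6 rises to a double bond and C6-C3 drops to a single bond. In the ring, C2-C11 and C2-C7 drop to single bonds, and C7-C10 rises to a double bond. The oxazolyl group stands on the ring carbon para to C2.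

The transition state in question is a boat: six of the eight labelled atoms form its ring, lying roughly as in the boat form of cyclohexane. The forecaster reasoned that a boat would lay the two allyl fragments eclipsed over one another. Overlap should then be poorer than in a chair, and the fragments should repel each other more, which would push the barrier up. The forecaster judged the oxazolyl group to be mildly electron withdrawing. It expected only a small lowering of the barrier from that group, since negative charge building on the aryloxy fragment should be slightly stabilised. The forecaster concluded that dearomatisation and the boat would dominate the barrier.

For the geometry, the forecaster expected the dearomatised product to lie above the aromatic ether, so the transition state should not be early. It reasoned that both changing bonds would be long and of similar length, with the forming bond C2-C3 slightly longer than the breaking bond O8-C1. The forecaster pictured a central transition state from those two lengths.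

Now the calculation. The optimised saddle point has a single imaginary frequency of 357i cm-1. Start with the forming bond, which ends up with a C2-C3 distance of 1.57 Å at the product end of the path. The saddle point has a C2-C3 distance of 2.26 Å at the transition state. The forecast of 2.25 Å for C2-C3 was 0.01 Å too short, which counts as a hit. The breaking bond starts from an O8-C1 distance of 1.42 Å at the reactant end of the path, and the saddle point has an O8-C1 distance of 2.19 Å at the transition state. The forecast of 2.20 Å for O8-C1 was 0.01 Å too long, which counts as a hit.

How far has each bond come? Bond orders are Wiberg bond orders in the IAO basis and charges are IAO charges, at B3LYP-D3(BJ)/def2-SVP. The saddle point carries C2-C3 with a bond order of 0.35 at the transition state and O8-C1 with a bond order of 0.25. C2-C3 has covered 37% of the way to its product bond order, and O8-C1 has covered 73% of the way to its product bond order. On average the two forming and breaking bonds stand at 55% of their change in bond order. The blind forecast that the transition state would be central holds: the saddle point is central.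

Some detail to keep with that. At the transition state, O8-C1 is further along than C2-C3. On the sequence, along the path O8-C1 changes before C2-C3, and the path runs in one stage. The two bonds show a synchronicity of 0.67 at the transition state. For the motion across the saddle point, C2-C3 makes up 57% of the stretching of the two forming and breaking bonds in the imaginary mode, and O8-C1 makes up 43% of the stretching of the two forming and breaking bonds in the imaginary mode. The other changing bonds at the saddle point are C11-O8 with a bond order of 1.46 at the transition state, C2-C11 with a bond order of 1.17 and C2-C7 with a bond order of 1.27. Next come C1-C6 with a bond order of 1.53, C6-C3 with a bond order of 1.42 and C7-C10 with a bond order of 1.59.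

On to energies. Energies are given in electronic energy at ωB97M-V/def2-TZVP//B3LYP-D3(BJ)/def2-SVP in the gas phase and a barrier is counted from the reactant at its lowest located minimum, unless something else is named. The step as drawn comes with a 9.5 kcal/mol reaction energy at ωB97M-V/def2-TZVP//B3LYP-D3(BJ)/def2-SVP in the gas phase, in electronic energy, between the reactant and the product, each at its lowest located minimum.

A side note on the surroundings, for later reference. The barrier, counted from the reactant at its lowest located minimum, falls by 2.3 kcal/mol on the way from the gas phase into a conductor-like polarizable continuum model of acetonitrile, at B3LYP-D3(BJ)/def2-SVP, in electronic energy. The barrier, counted from the reactant at its lowest located minimum, falls by 1.2 kcal/mol on the way from the gas phase into a conductor-like polarizable continuum model of toluene, at B3LYP-D3(BJ)/def2-SVP, in electronic energy.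

How high is the climb, then, across the functionals? On the geometries optimised at B3LYP-D3(BJ)/def2-SVP, the saddle point's and those of the minima on both sides, the barrier in electronic energy above the reactant at its lowest located minimum in the gas phase comes to 38.2 kcal/mol at B3LYP-D3(BJ)/def2-SVP, 45.0 kcal/mol at M06-2X/6-311+G(d,p), 46.5 kcal/mol at M06-2X/def2-TZVP, 46.7 kcal/mol at ωB97X-D/def2-SVP and 45.3 kcal/mol at ωB97M-V/def2-TZVP. The blind forecast of 36.0 kcal/mol for the barrier in electronic energy above the reactant at its lowest located minimum at ωB97M-V/def2-TZVP//B3LYP-D3(BJ)/def2-SVP in the gas phase was 9.3 kcal/mol too low.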